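Start with the ring as drawn. In `N#C[C:4]1(C#N)[CH2:5][N:6]1c1ccc(C2CCC2)cc1` a three-membered ring holds C4, C5 and N6: C4 carries two cyano groups, C5 is a methylene, and N6 carries an aryl ring. In the step `N#C[C:4]1(C#N)[CH2:5][N:6]1c1ccc(C2CCC2)cc1>>N#C[C-:4](C#N)[N+:6](c1ccc(C2CCC2)cc1)=[CH2:5]` the C4-C5 bond breaks and N6-C5 rises to a double bond, leaving a formal negative charge on C4 and a formal positive charge on N6.

What has been changed? The para position of that aryl ring holds a cyclobutyl group in one member and a trifluoroacetyl group in the other, `N#C[C:4]1(C#N)[CH2:5][N:6]1c1ccc(C(=O)C(F)(F)F)cc1`. The group stands across the aryl ring from N6, on neither a reacting atom nor a neighbour of one.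

What should so distant a change do to the barrier? The forecaster reasoned that the negative end at C4 would be insulated from the aryl ring. It expected the two cyano groups to serve both members alike. The forecaster pictured the nitrogen lone pair being drawn into the forming double bond to C5, so that the aryl ring would be asked to give density to N6. A para cyclobutyl group should help as a mild donor, while a para trifluoroacetyl group should resist the positive charge at N6 as a strong acceptor. The closed ring should feel the substituent much less than the open transition state would. The forecaster expected the cyclobutyl member to open more easily, and it judged that the gap could be named as one figure.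

Energies are given in electronic energy at ωB97M-V/def2-TZVP//B3LYP-D3(BJ)/def2-SVP in the gas phase, unless something else is named, and a barrier is counted from the reactant at its lowest located minimum. On the direction of the effect, the blind forecast that the cyclobutyl member would have the lower barrier holds: the barrier in electronic energy above the reactant at its lowest located minimum at ωB97M-V/def2-TZVP//B3LYP-D3(BJ)/def2-SVP in the gas phase for the cyclobutyl member, 32.1 kcal/mol, is lower than that for the trifluoroacetyl member, 33.5 kcal/mol. The blind forecast of 2.0 kcal/mol for the gap by which the cyclobutyl member would lie below the other, both barriers taken in electronic energy above the reactant at its lowest located minimum at ωB97M-V/def2-TZVP//B3LYP-D3(BJ)/def2-SVP in the gas phase, came out 0.6 kcal/mol too large, which counts as a hit. In the calculation, the barrier in electronic energy above the reactant at its lowest located minimum at ωB97M-V/def2-TZVP//B3LYP-D3(BJ)/def2-SVP in the gas phase of the cyclobutyl member lies 1.4 kcal/mol below that of the trifluoroacetyl member.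

Next come the two transition states. The bond that breaks is C4-C5. Its two ends are the atoms to ask about. The bond orders are of Wiberg's kind, in the IAO basis and the charges are IAO charges, at B3LYP-D3(BJ)/def2-SVP. For those two atoms, the two members are about the same in the charge on C4 and the charge on C5, all at the transition state. And where on the path does each saddle point stand? The transition state is central in both members.

Where does the step end? Both members end in the open form, drawn as `C=[N+](c1ccc(C2CCC2)cc1)[C-](C#N)C#N` for the cyclobutyl member and `C=[N+](c1ccc(C(=O)C(F)(F)F)cc1)[C-](C#N)C#N` for the trifluoroacetyl member. The reaction energy in electronic energy between the separate, relaxed molecules of the two sides at ωB97M-V/def2-TZVP//B3LYP-D3(BJ)/def2-SVP in the gas phase for the cyclobutyl member, 5.9 kcal/mol, is lower than that for the trifluoroacetyl member, 9.0 kcal/mol.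

There remains the level used for the geometries. The barrier in electronic energy above the reactant at its lowest located minimum at B3LYP-D3(BJ)/def2-SVP in the gas phase for the trifluoroacetyl member, 25.1 kcal/mol, and that for the cyclobutyl member, 24.1 kcal/mol, are about the same.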